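`[H]/N=C\[C-:2]1[CH2:5][N+:1]1(C)C`

Let us start with the ring itself, the three atoms N1, C2 and C5, and draw it large in the middle of the board. Here is the reactant with its labels: `[H]/N=C\[C-:2]1[CH2:5][N+:1]1(C)C`. N1 is a ring member with a formal positive charge and it carries two methyl groups. C2 is the ring carbon with the formal negative charge, and it holds the imine arm outside the ring. C5 is the methylene group, bonded to both of the others. All that happens in this step happens among these three atoms.

Now we draw the product beside it: `[H]/N=C\[C:2](=[CH2:5])[N:1](C)C`. The ring is gone and so are the formal charges. N1 is a plain dimethylamino nitrogen, still attached to C2. C5 has become a terminal methylene carbon, attached to C2 alone. Reading one drawing against the other, N1-C5 breaks. C2-C5 rises to a double bond. The imine arm on C2 is drawn the same way on both sides, and we leave it alone.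

What do we want to learn as we walk from one drawing to the other? How long is N1-C5 at the top of the path, and how much bond is left in it there? Where in the run of bond changes does the transition state lie? Do the bond changes come in one stage or in several? And how high is the top?

Two conventions go on the corner of the board, and then we leave them there. For the bonding, by bond order is meant the Wiberg bond order in the IAO basis. For the energies, the level is B3LYP-D3(BJ)/def2-SVP in the gas phase and the energies are given in electronic energy, unless something else is named; a barrier is counted from the minimum at the reactant end of the path.

We begin the walk at the reactant end and keep our eyes on the distance between N1 and C5, the side of the triangle that opens. The place to stop is the crest of the energy profile. The calculation finds that 48% into the stretch of the path in which the bonds change, the electronic energy at B3LYP-D3(BJ)/def2-SVP in the gas phase stands at 13.2 kcal/mol above the minimum at the reactant end of the path; N1-C5 is 1.81 Å long (bond order 0.60). As for the position of the saddle point, the transition state lies at 48% of the stretch of the path in which the bonds change. On the character of that saddle point, judged by how far the bond changes have come, the transition state is early.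

The breaking bond has a marker of its own along the walk, and the calculation finds that N1-C5 reaches half of its change at 57% of the stretch of the path in which the bonds change. On the question of stages, along the path the bonds change in one stage.

Now the height. The path's own top gives a barrier of 13.2 kcal/mol in electronic energy above the minimum at the reactant end of the path at B3LYP-D3(BJ)/def2-SVP in the gas phase. On the same geometries, a second functional with a second basis gives a barrier of 17.4 kcal/mol in electronic energy above the minimum at the reactant end of the path at ωB97M-V/def2-TZVP//B3LYP-D3(BJ)/def2-SVP in the gas phase.

What remains is the far side of the crest. We keep watching the same side of the triangle, N1 and C5, and stop once more close to the end of the stretch. There the calculation finds that 98% into the stretch of the path in which the bonds change, the electronic energy at B3LYP-D3(BJ)/def2-SVP in the gas phase stands at -2.2 kcal/mol above the minimum at the reactant end of the path; N1-C5 is 2.03 Å long (bond order 0.18).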